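`[CH:7]#[N+:2][NH-:3].Fc1cc(F)cc([C:4]#[N:5])c1`

The bonds to make are C7-N5 and N3-C4, and no bond is drawn as going completely. Here is the step as drawn: `[CH:7]#[N+:2][NH-:3].Fc1cc(F)cc([C:4]#[N:5])c1>>Fc1cc(F)cc(-[c:4]2[nH:3][n:2][cH:7][n:5]2)c1`. The step drawn here, read from left to right, is a 1,3-dipolar cycloaddition of a nitrile imine to a nitrile.

On the left stand two partners. The first, `[CH:7]#[N+:2][NH-:3]`, is a chain of three atoms: C7 carries one hydrogen and is joined by a triple bond to N2, and N2 is joined by a single bond to N3, which carries the other hydrogen. The drawing puts a positive charge on N2 and a negative charge on N3. The second partner, `[N:5]#[C:4]c1cc(F)cc(F)c1`, is a benzene ring with two fluorine atoms and a cyano group. That cyano group is made of C4 and N5 with a triple bond between them, and C4 is the atom attached to the benzene ring.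

On the right, C4 still holds the benzene ring and now belongs to a second ring as well, a five-membered one of two carbons and three nitrogens. Walking round it from C4, you meet N3, N2, C7, N5 and then C4 again. So each end of the chain has found a partner: C7 is joined to N5, and N3 is joined to C4. N2 stays in the middle with its two neighbours. C7-N2 and N5-C4 are drawn as triple bonds on the left and as ring bonds on the right. N3 keeps its hydrogen, and C7 keeps its own.

Anyone planning to make this ring wants to know what the climb costs and where its top lies. What follows is electronic energy at B3LYP-D3(BJ)/def2-SVP in the gas phase wherever nothing else is named, with each barrier counted from the complex of the two partners. Bond orders are Wiberg bond orders in the IAO basis.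

C7 and N5 are the pair to watch, with N3 and C4 beside them. 26% into the stretch of the path in which the bonds change, the electronic energy at B3LYP-D3(BJ)/def2-SVP in the gas phase stands at 13.7 kcal/mol above the complex of the two partners; C7-N5 is 2.11 Å long (bond order 0.28), N3-C4 is 2.36 Å long (0.18).

How high is the barrier? The calculation puts it at a 13.7 kcal/mol barrier in electronic energy above the complex of the two partners at B3LYP-D3(BJ)/def2-SVP in the gas phase. Beside it stands a 14.5 kcal/mol barrier in electronic energy above the complex of the two partners at ωB97M-V/def2-TZVP//B3LYP-D3(BJ)/def2-SVP in the gas phase.

Where does the transition state lie? The transition state comes at 27% of the stretch of the path in which the bonds change.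

How far have the two forming bonds come at that transition state? The two forming bonds have made 18% of their change in bond order at the transition state, on average: by that measure (under 40% early, over 60% late) it is early; where it lies on the way, in per cent of the stretch, is another measure. The path has a single stage.

Now look at C7-N5 and N3-C4 again. 76% into the stretch of the path in which the bonds change, the electronic energy at B3LYP-D3(BJ)/def2-SVP in the gas phase stands at 31.6 kcal/mol below the complex of the two partners; C7-N5 is 1.46 Å long (bond order 1.12), N3-C4 is 1.82 Å long (0.82).

At 76% of that stretch the path is not yet at its end: the energy there lies 44.8 kcal/mol above the minimum at the product end of the path. Overall the calculation gives a -76.4 kcal/mol reaction energy in electronic energy between the minima at the two ends of the path at B3LYP-D3(BJ)/def2-SVP in the gas phase.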